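In `C1CC12[CH:4]=[CH:9][CH:3]=[CH:2]2` the diene ends C2 and C4 are both bonded to one ring carbon, the spiro centre, which also belongs to a cyclopropane ring. In `C/[N:1]=[CH:5]/c1ccoc1` the nitrogen N1 carries a methyl group, and the carbon C5 carries a furan ring and one hydrogen. The product as drawn is `C[N:1]1[C@H:2]2C3(CC3)[C@H:4]([CH:9]=[CH:3]2)[C@H:5]1c1ccoc1`, in which the spiro centre forms the one-atom bridge between C2 and C4, while the methyl group stays on N1 and the furan ring stays on C5.

The step drawn here, read from left to right, is a hetero-Diels-Alder reaction of a diene with a heterodienophile.

Two bonds form, C4-C5 and C2-N1. C9-C3 rises to a double bond. C4-C9 drops to a single bond, C3-C2 drops to a single bond, and C5-N1 drops to a single bond. At the saddle point the reacting atoms form a ring of six atoms, in the exo arrangement. That saddle point and the minima on both sides were optimised at B3LYP-D3(BJ)/def2-SVP in gas phase; each other level discussed here is a single point on those optimised structures. How high is the barrier to this saddle point, and how far does the figure depend on the level at which the energy is evaluated? Where does the product side stand at each level?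

Unless the sentence names something else, read every energy as electronic energy at B3LYP-D3(BJ)/def2-SVP in the gas phase and every barrier as measured from the separated molecules. Take the first single point on the optimised structures: set against B3LYP-D3(BJ)/def2-SVP, B3LYP/6-31G(d)//B3LYP-D3(BJ)/def2-SVP raises the barrier, counted from the separated molecules, by 13.0 kcal/mol; both barriers are in electronic energy in the gas phase. The second single point keeps the functional and changes the basis set: set against B3LYP-D3(BJ)/def2-SVP, B3LYP-D3(BJ)/def2-TZVP//B3LYP-D3(BJ)/def2-SVP raises the barrier, counted from the separated molecules, by 5.3 kcal/mol; both barriers are in electronic energy in the gas phase. The third changes the functional and keeps the basis set: set against B3LYP-D3(BJ)/def2-SVP, PBE0-D3(BJ)/def2-SVP//B3LYP-D3(BJ)/def2-SVP lowers the barrier, counted from the separated molecules, by 3.1 kcal/mol; both barriers are in electronic energy in the gas phase.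

Now the barriers themselves, in the same order of levels. The reference figure for the two reacting molecules is a barrier of 22.2 kcal/mol at B3LYP-D3(BJ)/def2-SVP in the gas phase, in electronic energy, above the separated molecules. The first single point yields a barrier of 35.2 kcal/mol at B3LYP/6-31G(d)//B3LYP-D3(BJ)/def2-SVP in the gas phase, in electronic energy, above the separated molecules. The second yields a barrier of 27.5 kcal/mol at B3LYP-D3(BJ)/def2-TZVP//B3LYP-D3(BJ)/def2-SVP in the gas phase, in electronic energy, above the separated molecules. The third yields a barrier of 19.1 kcal/mol at PBE0-D3(BJ)/def2-SVP//B3LYP-D3(BJ)/def2-SVP in the gas phase, in electronic energy, above the separated molecules.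

Where, then, does the bridged product stand relative to the diene and the imine? The reference figure for the two sides is a reaction energy of -9.8 kcal/mol at B3LYP-D3(BJ)/def2-SVP in the gas phase, in electronic energy, between the separate, relaxed molecules of the two sides. The first single point yields a reaction energy of 2.9 kcal/mol at B3LYP/6-31G(d)//B3LYP-D3(BJ)/def2-SVP in the gas phase, in electronic energy, between the separate, relaxed molecules of the two sides. The second yields a reaction energy of -1.7 kcal/mol at B3LYP-D3(BJ)/def2-TZVP//B3LYP-D3(BJ)/def2-SVP in the gas phase, in electronic energy, between the separate, relaxed molecules of the two sides. The third yields a reaction energy of -19.6 kcal/mol at PBE0-D3(BJ)/def2-SVP//B3LYP-D3(BJ)/def2-SVP in the gas phase, in electronic energy, between the separate, relaxed molecules of the two sides. Outside that comparison, ωB97M-V/def2-TZVP, which benchmarks usually find more accurate, gives this step a barrier of 26.6 kcal/mol and a reaction energy of -12.6 kcal/mol on the same geometries.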